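In `COC[C@H:11]1[CH2:3][C@H:1]2[CH:7]=[CH:10][C@@H:5]1[CH:8]=[CH:4]2>>COC[CH:11]=[CH2:3].[cH:1]1[cH:7][cH:10][cH:5][cH:8][cH:4]1` the bonds to break are C1-C3 and C5-C11.
The step drawn here, read from left to right, is a retro-Diels-Alder loss of an alkene from a bicyclooctadiene to an arene.
The reactant `COC[C@H:11]1[CH2:3][C@H:1]2[CH:7]=[CH:10][C@@H:5]1[CH:8]=[CH:4]2` has two bridgehead carbons, C1 and C5, each bearing one hydrogen. Three bridges of two carbons join them: C3 and C11, saturated; C7 and C10, doubly bonded to each other; C4 and C8, doubly bonded to each other as well. Any two bridges and the bridgeheads make a six-membered ring. C3 is a methylene attached to C1. C11 is attached to C5 and bears one hydrogen and the methoxymethyl group, a methylene carbon joined to the oxygen of a methoxy group. Breaking the two bonds takes the saturated bridge out as one fragment, and C11-C3 rises to a double bond. That fragment is allyl methyl ether, `[CH2:3]=[CH:11]COC`, with C3 as its methylene end. The six carbons left behind, C1, C7, C10, C5, C8 and C4, make up the new benzene ring of `c1ccccc1`, each bearing one hydrogen.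
The geometries come from B3LYP-D3(BJ)/def2-SVP; the barriers, electronic energies in the gas phase, count from the reactant at its lowest located minimum.
From B3LYP/def2-SVP to B3LYP-D3(BJ)/def2-SVP this step's barrier goes from 31.6 kcal/mol to 30.0 kcal/mol: by -1.6 kcal/mol.
That move has a median of -1.1 kcal/mol in its class (124 steps computed alike) and runs from -1.5 kcal/mol to -0.8 kcal/mol in eight of ten: this step lies under the lower end of that span.
What carries over to a next step computed alike is the barrier at B3LYP/def2-SVP plus the class's median, with an allowance of 0.4 kcal/mol, as an estimate of the barrier at B3LYP-D3(BJ)/def2-SVP: it held in eight of ten or more of these steps.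
This step's own barriers, 31.6 kcal/mol at B3LYP/def2-SVP and 30.0 kcal/mol at B3LYP-D3(BJ)/def2-SVP, differ by 1.6 kcal/mol; the sum with the median, 30.5 kcal/mol, is 0.5 kcal/mol off, outside the allowance.
This step is itself among the 124 steps counted.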